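Let us start with the bonds, class. In `[H]/N=[C:8](\[NH2:4])[CH2:1][C:7](C)=O` you have to make one bond and cut two. The new bond is C7-N4, which forms between the acetyl carbon and the amino nitrogen. C1-C7 breaks, and C8-N4 breaks as well. C1-C8, drawn single in the reactant, rises to a double bond in the product.

What do you get out of that? Two molecules: `N=[C:8]=[CH2:1]`, which keeps C1 and C8, and `C[C:7](=O)[NH2:4]`, which carries C7 and N4. Read the whole step as `[H]/N=[C:8](\[NH2:4])[CH2:1][C:7](C)=O>>N=[C:8]=[CH2:1].C[C:7](=O)[NH2:4]`.

Now look at how the four labelled atoms are joined. C1 sits between C7 and C8, and N4 hangs on C8. Once N4 reaches across to C7, what shape do the reacting atoms take at the saddle point? A ring of four atoms: C1, C7, N4 and C8.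

You can read all of that off the drawings. What you cannot read off them is the height of the barrier, and here a second question opens: how does the number differ when the energy is evaluated at other levels on the structures already optimised? A word on conventions comes before any energy: the level is B3LYP-D3(BJ)/def2-SVP in the gas phase and the energies are given in electronic energy, unless something else is named; a barrier is counted from the minimum at the reactant end of the path.

The saddle point and the minima on both sides were optimised once, and the other levels are single points on those structures. For the climb from `[H]/N=C(\N)CC(C)=O`, the barrier in electronic energy above the minimum at the reactant end of the path in the gas phase, always with the saddle point and the minima on both sides as optimised at B3LYP-D3(BJ)/def2-SVP, comes to 65.0 kcal/mol at B3LYP-D3(BJ)/def2-SVP, 66.8 kcal/mol at B3LYP/def2-SVP, 66.0 kcal/mol at M06-2X/def2-TZVP and 67.2 kcal/mol at ωB97M-V/def2-TZVP.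

How about the energy of the step from end to end? The geometry's own level yields a 22.5 kcal/mol reaction energy in electronic energy between the minima at the two ends of the path at B3LYP-D3(BJ)/def2-SVP in the gas phase. Leaving out the dispersion term, you find a 21.7 kcal/mol reaction energy in electronic energy between the minima at the two ends of the path at B3LYP/def2-SVP//B3LYP-D3(BJ)/def2-SVP in the gas phase. Next in the list comes a 20.4 kcal/mol reaction energy in electronic energy between the minima at the two ends of the path at M06-2X/def2-TZVP//B3LYP-D3(BJ)/def2-SVP in the gas phase. The remaining single point has a 21.7 kcal/mol reaction energy in electronic energy between the minima at the two ends of the path at ωB97M-V/def2-TZVP//B3LYP-D3(BJ)/def2-SVP in the gas phase.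

Now set each barrier against that of the geometry's own level, in the same order. To begin, going from B3LYP-D3(BJ)/def2-SVP to B3LYP/def2-SVP//B3LYP-D3(BJ)/def2-SVP, in electronic energy in the gas phase, raises the barrier, counted from the minimum at the reactant end of the path, by 1.8 kcal/mol. Then, going from B3LYP-D3(BJ)/def2-SVP to M06-2X/def2-TZVP//B3LYP-D3(BJ)/def2-SVP, in electronic energy in the gas phase, moves the barrier, counted from the minimum at the reactant end of the path, by 1.0 kcal/mol, which counts as about the same. And to finish, going from B3LYP-D3(BJ)/def2-SVP to ωB97M-V/def2-TZVP//B3LYP-D3(BJ)/def2-SVP, in electronic energy in the gas phase, raises the barrier, counted from the minimum at the reactant end of the path, by 2.2 kcal/mol.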